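`C[C:8]1(C)[CH:9]=[CH:5][CH:4]=[C:1](C2CC2)[S:7]1`

Two methyl groups sit on C8 and a cyclopropyl group sits on C1, and these are the two carbons bonded to S7 in the reactant `C[C:8]1(C)[CH:9]=[CH:5][CH:4]=[C:1](C2CC2)[S:7]1`. The product is `C[C:8](C)=[CH:9]/[CH:5]=[CH:4]\[C:1](C1CC1)=[S:7]`. As drawn, from left to right, this step is a six-electron ring opening of a 2H-thiopyran, in which the bond from sulfur to the saturated ring carbon breaks, to an open-chain thiocarbonyl compound with a cis middle double bond. The reactant is a six-membered ring of five carbons and one sulfur. S7 is a ring member with two single bonds, one to C1 and one to C8. C8 carries no hydrogen: its four bonds go to the two methyl groups, to S7 and to C9. C9, C5 and C4 each carry one hydrogen, with double bonds drawn at C9-C5 and at C4-C1, and C5-C4 is drawn single. The product is an open chain running from C8 through C9, C5, C4 and C1 to S7, with S7 bonded to C1 alone. No new bond joins atoms that were apart in the reactant. S7-C8 breaks. S7-C1 rises to a double bond. C8-C9 rises to a double bond, and C5-C4 rises to a double bond. C9-C5 drops to a single bond, and C4-C1 drops to a single bond. The energies are electronic, in the gas phase; both levels are run on one set of geometries, from B3LYP-D3(BJ)/def2-SVP; a reaction energy is the difference between the reactant and the product, each at its lowest located minimum. This step's reaction energy reads 15.5 kcal/mol at M06-2X/def2-TZVP and 16.9 kcal/mol at ωB97M-V/def2-TZVP; that is a shift of +1.4 kcal/mol. Over 290 counted steps of this class, the shift has a median of +1.4 kcal/mol, eight of ten from +0.8 kcal/mol to +1.7 kcal/mol; this step is among those counted and lies inside that span. As to a further step of the class, add 1.4 kcal/mol to the value at M06-2X/def2-TZVP, and the result estimates its reaction energy at ωB97M-V/def2-TZVP, usually to within 0.6 kcal/mol (how far the span above reaches from its median); that margin is on the change of level alone. On this step 15.5 kcal/mol plus 1.4 kcal/mol gives 16.9 kcal/mol, which is the value computed at ωB97M-V/def2-TZVP to the tenth.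

How often such an estimate holds was counted on some computed cases of the class; for further cases it may hold less often.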